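The reaction `C/[CH:9]=[N:6]\[C@@H:2](N)[N:7](C)C>>C[C@H:9](/[N:6]=[CH:2]/N)[N:7](C)C` asks for one new bond and the loss of one old bond: N7-C9 forms and C2-N7 breaks. Nitrogen N7, with its two methyl groups, leaves C2 and ends up on C9, on the other side of N6. Two further bonds answer to this in the drawn structures: C9-N6 drops to a single bond, and C2-N6 rises to a double bond. The amino group stays on C2 and the methyl group stays on C9 from one side of the arrow to the other. C2 is a stereocentre in the reactant as drawn, and C9 is one in the product. All four changes belong to the same step, and at the saddle point the reacting atoms C2, N6, C9 and N7 form a ring of four atoms.

What remains open concerns the energy. How high does that saddle point stand above the reactant end of the path? What is the energy difference between the two ends of the step? And how far does each of these numbers differ from one level of theory to another?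

For the energies that answer these questions, the level is B3LYP-D3(BJ)/def2-SVP in the gas phase and the energies are given in electronic energy, unless something else is named; a barrier is counted from the minimum at the reactant end of the path. The saddle point and the minima on both sides were optimised at B3LYP-D3(BJ)/def2-SVP, and every other level here is a single point on those geometries. The geometry's own level gives a barrier of 47.6 kcal/mol in electronic energy above the minimum at the reactant end of the path at B3LYP-D3(BJ)/def2-SVP in the gas phase. For the two ends of the step it has a reaction energy of -7.3 kcal/mol in electronic energy between the minima at the two ends of the path at B3LYP-D3(BJ)/def2-SVP in the gas phase.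

Two further levels stand beside this one, and the next of them shares its basis set with the level of the geometry. On the saddle point and minima already in hand, the calculation arrives at a barrier of 48.7 kcal/mol in electronic energy above the minimum at the reactant end of the path at B3LYP/def2-SVP//B3LYP-D3(BJ)/def2-SVP in the gas phase. The two ends of the step are separated by a reaction energy of -7.6 kcal/mol in electronic energy between the minima at the two ends of the path at B3LYP/def2-SVP//B3LYP-D3(BJ)/def2-SVP in the gas phase. Going from B3LYP-D3(BJ)/def2-SVP to B3LYP/def2-SVP//B3LYP-D3(BJ)/def2-SVP, in electronic energy in the gas phase, raises the barrier, counted from the minimum at the reactant end of the path, by 1.1 kcal/mol.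

The last level differs from the geometry's own in both functional and basis set. Its single point comes to a barrier of 46.8 kcal/mol in electronic energy above the minimum at the reactant end of the path at ωB97M-V/def2-TZVP//B3LYP-D3(BJ)/def2-SVP in the gas phase. Across the step it has a reaction energy of -5.3 kcal/mol in electronic energy between the minima at the two ends of the path at ωB97M-V/def2-TZVP//B3LYP-D3(BJ)/def2-SVP in the gas phase. Going from B3LYP-D3(BJ)/def2-SVP to ωB97M-V/def2-TZVP//B3LYP-D3(BJ)/def2-SVP, in electronic energy in the gas phase, moves the barrier, counted from the minimum at the reactant end of the path, by 0.9 kcal/mol, which counts as about the same.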